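`N#Cc1cccc([C:1]#[CH:8])c1.C[S:5][OH:6]>>C[S@:5](/[CH:8]=[CH:1]/c1cccc(C#N)c1)=[O:6]`

`FC(F)(F)[C:1]#[CH:8].C[S:5][OH:6]>>C[S@@:5](/[CH:8]=[CH:1]/C(F)(F)F)=[O:6]`

One class holds both reactions shown: taken from left to right as drawn, either one is a syn addition of a sulfenic acid to an alkyne over five centres, giving the vinyl sulfoxide.

A single group is swapped between the two: the 3-cyanophenyl member has a 3-cyanophenyl ring on C1, and the trifluoromethyl member has a trifluoromethyl group on C1. The left-hand side of each reaction holds two molecules. One is the terminal alkyne, with C1 triply bonded to C8. The other is the sulfenic acid, where S5 carries a methyl group and a single bond to O6, and H6 sits on O6. The right-hand side of each holds one molecule, the vinyl sulfoxide. C1-H6 and C8-S5 are new bonds, and O6-H6 is lost. C1-C8, a triple bond on the left-hand side, is a double bond on the right-hand side. The sulfur-oxygen bond, single as drawn on the left-hand side, is double as drawn on the right-hand side. On both sides the swapped group is bonded directly to C1, an atom whose bonds change. In the 3-cyanophenyl member a ring carbon makes that link, and the cyano group stands further off, at the meta position of the ring. In the trifluoromethyl member the link runs through the group's carbon, which bears the three fluorines.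

One definition serves both members: right-hand side less left-hand side, taken between the separate, relaxed molecules of the two sides; lower means further towards the negative; at 1.0 kcal/mol or less apart, two reaction energies are too close to call; the four reaction energies are electronic energies, computed at B3LYP-D3(BJ)/def2-SVP; reactants and products keep their gas-phase structures, and the solvent model is applied to these in a single-point calculation.

In the gas phase the 3-cyanophenyl member shows a reaction energy of -26.7 kcal/mol, the trifluoromethyl member one of -32.3 kcal/mol; the difference comes to 5.6 kcal/mol, and the lower value belongs to the trifluoromethyl member.

In a conductor-like polarizable continuum model of toluene, -26.8 kcal/mol is computed as the reaction energy of the 3-cyanophenyl member, -32.5 kcal/mol as that of the trifluoromethyl member; the two differ by 5.7 kcal/mol, with the trifluoromethyl member the lower.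

Subtracting the 3-cyanophenyl member's reaction energy from the trifluoromethyl member's gives the energy of a formal exchange: the trifluoromethyl member's reaction forwards, the 3-cyanophenyl member's backwards.

From the gas phase to the conductor-like model of toluene, -0.1 kcal/mol is the shift of the 3-cyanophenyl member's reaction energy and -0.2 kcal/mol that of the trifluoromethyl member's; that takes the difference from -5.6 kcal/mol to -5.7 kcal/mol: a change of 0.1 kcal/mol.

From 172 reactions of this class 217 pairs were formed and counted: a reaction energy shifts by 0.5 kcal/mol in the median, a difference by 0.3 kcal/mol (sizes only); eight in ten differences change by 0.5 kcal/mol at most; a lower member is named in the gas phase in 144 pairs; in the conductor-like model of toluene that member stays lower in 137, gives way in none, and the call is too close in 7; this pair was itself counted.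

If the pair is a new one of this class, estimate the difference in the conductor-like model of toluene by the one in the gas phase; eight times out of ten the two lie within 0.5 kcal/mol; the lower member stays the lower in 137 of 144 pairs that can be ranked; one reaction energy alone shifts by 0.5 kcal/mol in the median, more than the 0.3 kcal/mol of a difference but short of double; the accuracy of the continuum model is not what these counts test.

Carried over unchanged, this pair's difference would be off by 0.1 kcal/mol, within the 0.5 kcal/mol allowed; and the trifluoromethyl member keeps the lower reaction energy from the gas phase to the conductor-like model of toluene.

How often such an estimate holds was counted on some computed cases of the class; for further cases it may hold less often.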